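`N#CC/[CH:6]=[CH:5]/[CH2:2][O:7][CH:8]=[CH2:4]>>N#CC[C@H:6]([CH2:4][CH:8]=[O:7])[CH:5]=[CH2:2]`

`CC(C)O/[CH:6]=[CH:5]/[CH2:2][O:7][CH:8]=[CH2:4]>>CC(C)O[C@H:6]([CH2:4][CH:8]=[O:7])[CH:5]=[CH2:2]`

One class holds both reactions shown: taken from left to right as drawn, either one is a Claisen-type [3,3]-sigmatropic rearrangement of an allyl vinyl or allyl aryl ether, sulfide or amine.

Only one thing differs between the two drawings, the group on C6: the cyanomethyl member has a cyanomethyl group there, the isopropoxy member an isopropoxy group. The rest of these notes covers both members at once unless I name one. Left-hand side: one open-chain molecule, with a vinyl unit of C4 and C8 on O7, and O7 joined through C2 to the C5-C6 double bond. Right-hand side: one open-chain molecule again, now an aldehyde, with O7 on C8, C8 on C4 and C4 on C6, while C6 also bears a vinyl end made of C5 and C2.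

Bond changes, for later reference: C4-C6 is the new bond, and O7-C2 is gone. C8-O7 rises to a double bond. C2-C5 rises to a double bond. C4-C8 drops to a single bond. C5-C6 drops to a single bond.

Where the changed group sits: directly on C6 on both sides, so on an atom whose bonds change. In the cyanomethyl member a methylene carbon ties it to C6, with the cyano group on that carbon. In the isopropoxy member an oxygen of its own, separate from O7, ties it to C6, with the isopropyl group on that oxygen.

Lower means further towards the negative; at 1.0 kcal/mol or less apart, two reaction energies are too close to call; reactants and products keep the structures optimised at B3LYP-D3(BJ)/def2-SVP, at whichever level their energy is computed; both reaction energies are defined alike: the difference between the reactant and the product, each at its lowest located minimum, with the left-hand side subtracted; the reaction energies compared are electronic ones, for the gas phase.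

At M06-2X/def2-TZVP the reaction energy of the cyanomethyl member is -15.4 kcal/mol and that of the isopropoxy member -10.2 kcal/mol: the cyanomethyl member is lower in reaction energy by 5.2 kcal/mol.

At ωB97M-V/def2-TZVP the cyanomethyl member shows a reaction energy of -18.1 kcal/mol, the isopropoxy member one of -13.4 kcal/mol: a difference of 4.7 kcal/mol, and the cyanomethyl member lies lower.

The difference, the isopropoxy member's reaction energy less the cyanomethyl member's, is what a formal exchange would cost or give: the isopropoxy member's reaction forwards together with the cyanomethyl member's backwards.

As the level changes, the cyanomethyl member's reaction energy shifts by -2.7 kcal/mol, the isopropoxy member's by -3.2 kcal/mol; that takes the difference from +5.2 kcal/mol to +4.7 kcal/mol: a change of 0.5 kcal/mol.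

Within the class (1,459 counted pairs from 1,490 reactions), 0.3 kcal/mol is the median size of a difference's change, 2.6 kcal/mol that of a reaction energy's shift; in eight pairs out of ten the change is 0.5 kcal/mol or less; ranking is possible at M06-2X/def2-TZVP for 1,037 pairs: at ωB97M-V/def2-TZVP the ranking comes out the same in 982, opposite in none, too close to call in 55; this pair was itself counted.

On a further pair from this class, the difference at ωB97M-V/def2-TZVP can be put equal to the one at M06-2X/def2-TZVP, a rule that is off by 0.5 kcal/mol or less eight times out of ten; of the 1,037 ranked pairs the ranking survives in 982; one reaction energy alone shifts by 2.6 kcal/mol in the median, at least double the 0.3 kcal/mol of a difference; the 0.5 kcal/mol reflects how the differences scatter, not how accurate either level is.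

The rule, applied to this pair, misses by 0.5 kcal/mol, within the 0.5 kcal/mol allowed; the cyanomethyl member stays the lower member, at M06-2X/def2-TZVP and at ωB97M-V/def2-TZVP.

How often such an estimate holds was counted on some computed cases of the class; for further cases it may hold less often.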